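The question is which bonds change in the reaction `CN(C)C(=O)[CH:2]=[CH2:4].C[C:9](=[O:7])[O:5][OH:3]>>CN(C)C(=O)[C@H:2]1[CH2:4][O:3]1.C[C:9]([OH:7])=[O:5]`, and how high the barrier of this step is.

C2 carries the dimethylamide group through its carbonyl carbon, along with one hydrogen, and C4 is the methylene end of the double bond, with two hydrogens. In the peracid `C[C:9](=[O:7])[O:5][OH:3]`, C9 carries a methyl group, the carbonyl oxygen O7 and the peroxide oxygen O5. O5 is bonded to O3, and O3 carries H3. The atoms thus form a chain with H3 at one end and O7 at the other.

Now compare the two sides of the arrow. In the product `CN(C)C(=O)[C@H:2]1[CH2:4][O:3]1`, O3 is bonded to both C2 and C4, and these three atoms make a three-membered ring. O3 has lost both of its old neighbours, so O3-O5 and O3-H3 break, while C4-O3 and C2-O3 form. C4-C2 drops to a single bond. C2 keeps its hydrogen and the dimethylamide group, and C4 stays a methylene.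

In the second product, `C[C:9](=[O:5])[OH:7]`, the former H3 is bonded to O7, so H3-O7 forms. O5 ends as the carbonyl oxygen of the acid, which means O5-C9 rises to a double bond and C9-O7 drops to a single bond. The two oxygens on C9 have traded roles. Three bonds form and two break, and neither the dimethylamide group nor the methyl group on C9 has a bond on that list. One oxygen atom has passed from the peracid to the double bond, and one hydrogen has passed along the chain to the far oxygen. All of these changes belong to the same step.

Energies are electronic, at B3LYP-D3(BJ)/def2-SVP; the barrier is counted from the complex of the two partners; each number in a solvent rests on single points at the gas-phase geometries and is set against the gas phase; 0.5 kcal/mol or less counts as about the same. For this step the calculation finds a barrier of 20.1 kcal/mol in the gas phase. In the transition state of this step, the amide carbonyl group is s-cis to the reacting double bond. For acetonitrile, the conductor-like model lowers the barrier by 1.6 kcal/mol; SMD lowers it by 1.1 kcal/mol. For toluene, the conductor-like model lowers the barrier by 0.9 kcal/mol; SMD lowers it by 0.7 kcal/mol. Of the two solvents in the conductor-like model, acetonitrile gives the lower barrier, by 0.7 kcal/mol. By charge is meant the IAO charge. The named atoms are the two carbons of the double bond, C2 and C4, the peroxide oxygens O3 and O5, the carbonyl carbon C9 with its oxygen O7, and the hydrogen H3 on O3: at them C4-O3, C2-O3 and H3-O7 form, O3-H3 and O3-O5 break, C4-C2 and C9-O7 drop to a single bond, and O5-C9 rises to a double bond. At the transition state the named atoms bear about as much charge, signs aside, as at the reactant end of the path. In every 100 steps computed alike whose named atoms bear about as much charge, signs aside, at the transition state, acetonitrile in the conductor-like model lowers the barrier in 48, raises it in 17 and leaves it about the same in 35: this step belongs to the 48 with the lower barrier; in SMD acetonitrile lowers this step's barrier.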